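Start with what hangs on the reacting atoms in the drawing: `CC(=O)[N-:7][N+:6](C)=[CH2:4].C1CC1[C:2]#[CH:9]>>CC(=O)[N:7]1[N:6](C)[CH2:4][C:2](C2CC2)=[CH:9]1`. On the left stand `C=[N+](C)[N-]C(C)=O` and `C#CC1CC1`, and on the right stands `CC(=O)N1C=C(C2CC2)CN1C`. The step drawn here, read from left to right, is a 1,3-dipolar cycloaddition of an azomethine imine to an alkyne.

Take the azomethine imine atom by atom. N7 carries an acetyl group and a formal negative charge. N6, its neighbour, carries a methyl group and a formal positive charge. C4 is a plain methylene end: two hydrogens and a double bond to N6, with nothing else on that carbon.

The alkyne is a small molecule. C9 is its end carbon and carries one hydrogen. C2 carries a cyclopropyl group. That group is a three-membered carbon ring, and it comes through unchanged on the right-hand side of the drawing.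

Now the bonds, read straight from the two sides. C4-C2 forms, so the methylene end of the azomethine imine ends up on the carbon with the cyclopropyl group. N7-C9 forms, so the nitrogen with the acetyl group ends up on the carbon with the hydrogen. C4-N6 drops to a single bond, and N6 keeps its methyl group. C2-C9 goes from a triple bond to a double bond. Nothing comes off: every atom of both molecules is still there on the right, and the two nitrogens stay bonded to each other.

The two new bonds close a ring. Counted round, the ring of the product has five members, two nitrogens and three carbons. The two nitrogens sit side by side in it, one with the acetyl group and one with the methyl group. The old methylene end is now a ring methylene between N6 and C2. The ring double bond runs between C2 and C9, with the cyclopropyl group on C2 and the hydrogen on C9. The formal charges of the left side are gone, and the product is drawn neutral.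

Where on the path between these two ends does the saddle point lie?

How far a bond has come means the share that it has made of its change in Wiberg bond order between the path's two ends; energies are electronic, at B3LYP-D3(BJ)/def2-SVP, in the gas phase, counted from the complex of the two partners. The barrier comes to 11.7 kcal/mol, the reaction energy to -59.0 kcal/mol. The saddle point in numbers: C4-C2 2.28 Å (bond order 0.28) and N7-C9 2.27 Å (bond order 0.26). At the saddle point the two forming bonds have come 25% of their way on the mean; its class, 57 steps computed alike, has a median of 24%, with eight of ten from 23% to 26%: this step lies at the upper edge of that span. Up to a reaction energy of -58.7 kcal/mol, their median, these steps make up the more downhill half, with saddle points at a median of 24%; the other half at 25%: in this class the two halves do not part clearly; this step is of the more downhill half. Three classes, computed alike and ordered by their median reaction energies, each with that median and, behind it, the median of how far the bonds have come at its saddle points: this step's class, 57 steps: -58.7 kcal/mol, 24%; a transfer of two hydrogens from formic acid to a carbonyl group, drawn as one step, 66 steps: -17.7 kcal/mol, 42%; a 1,5-shift of an acyl group between the two oxygens of an enol ester of a 1,3-dicarbonyl compound, 73 steps: +0.3 kcal/mol, 50%.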